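The bonds to be made and broken, named by their atom labels, are read off the drawn reaction `[H]/N=C\[C:6]([O:2][CH:7]=O)=[CH:8]/C>>[H]/N=C\[C:6](=[O:2])[CH:8](C)[CH:7]=O`. A class here gathers steps in which the same bonds change; in this step a carbon-carbon bond forms, a carbon-oxygen bond breaks, a carbon-oxygen single bond becomes a double bond and a carbon-carbon double bond becomes a single bond; its fellow members are steps that start from one molecule, from a public data set, recomputed here. For the class it counts which bonds change and which of them share an atom, nothing else in the molecule; no member has more than 10 non-hydrogen atoms. The reactant is an enol formate: O2 links the alkene carbon C6 to the formyl carbon C7, which bears one hydrogen and a carbonyl oxygen. Besides O2, C6 carries an imine carbon with one hydrogen, and the imine nitrogen bears one hydrogen as well. The other alkene carbon, C8, bears a methyl group and one hydrogen. C8-C7 forms and C7-O2 breaks. C6-O2 rises to a double bond and C8-C6 drops to a single bond. At the saddle point the reacting atoms C6, O2, C7 and C8 form a ring of four atoms. New in the product are the ketone at C6, whose carbonyl oxygen is O2, and the aldehyde group on C8. C7 now bears C8 in place of O2, and C8 bears C7, C6, the methyl group and one hydrogen. The two barriers told here count from the minimum at the reactant end of the path; in this class one molecule passes through the saddle point; all at B3LYP-D3(BJ)/def2-SVP in the gas phase, the geometries and harmonic frequencies too. Zero-point energy is what a molecule's vibrations keep at absolute zero; a barrier takes in its change from starting point to saddle point. A correction of -1.3 kcal/mol leads from this step's barrier of 43.7 kcal/mol in electronic energy to 42.4 kcal/mol with zero-point energy. 79 steps of the class are counted: their median correction is -2.3 kcal/mol, and four of five run from -3.1 kcal/mol to -1.4 kcal/mol; this step's correction lies over that range. For a further step of the class: its electronic barrier less 2.3 kcal/mol, margin 0.9 kcal/mol: enough in at least four of five counted steps. On this step the rule predicts 41.4 kcal/mol, the calculation finds 42.4 kcal/mol, 1.0 kcal/mol away, outside the margin.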